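The bonds to be made and broken stand in `O=[N+]([O-])c1cccc(/[N:5]=[CH:6]/[CH:7]=[N+:1]=[N-:8])c1>>O=[N+]([O-])c1cccc(-[n:5]2[n:8][n:1][cH:7][cH:6]2)c1`: N5-N8 is new, and no bond is drawn as gone. The step drawn here, read from left to right, is a ring closure of an alpha-diazoimine to a 1,2,3-triazole. The reactant is an open chain of five atoms, N5, C6, C7, N1 and N8, attached through N5 to a nitrophenyl group, with the nitro group meta to that attachment. N5 is the imine nitrogen, doubly bonded to C6. C6 and C7 each bear one hydrogen and are joined by a single bond. C7 is the diazo carbon, doubly bonded to N1, which in turn is doubly bonded to N8. N1 carries the formal positive charge, and N8, the end of the chain, carries the formal negative charge. The product is a five-membered triazole ring bearing the nitrophenyl group. Its atoms run N5, N8, N1, C7, C6 and back to N5. N5 is bonded to C6, to N8 and to a carbon of the benzene ring, and neither N1 nor N8 carries a formal charge. In a Kekulé form of the ring, N5-C6 and C7-N1 drop to single bonds and C6-C7 rises to a double bond. Both levels are run on one set of geometries, from B3LYP-D3(BJ)/def2-SVP; a reaction energy is the difference between the minima at the two ends of the path; electronic energies in the gas phase are used throughout. This step's reaction energy reads -15.2 kcal/mol at B3LYP/def2-SVP and -16.4 kcal/mol at B3LYP-D3(BJ)/def2-SVP, a shift of -1.2 kcal/mol. For this class (38 counted steps), the median shift is -0.9 kcal/mol, with eight of ten between -1.2 kcal/mol and -0.9 kcal/mol; among those counted, this step lies at the lower end of that span. As to a further step of the class, take 0.9 kcal/mol off its reaction energy at B3LYP/def2-SVP to estimate the one at B3LYP-D3(BJ)/def2-SVP, allowing 0.3 kcal/mol (how far the span above reaches from its median); such a margin covers the move from one level to the other and says nothing of the error left at the second. Worked on this step, -15.2 kcal/mol less 0.9 kcal/mol makes -16.1 kcal/mol; the calculation at B3LYP-D3(BJ)/def2-SVP has -16.4 kcal/mol; the difference, 0.3 kcal/mol, is inside the margin.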